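`O[C:2](O)=[O:8].C=[C:7]=[C:4]=O`

Two bonds have to be made here: C2-C7 forms and O8-C4 forms. Nothing is broken outright, as the drawn structures show. In `O[C:2](O)=[O:8]` the atom C2 carries two hydroxyl groups and a double bond to O8; C2-O8 drops to a single bond. In `C=[C:7]=[C:4]=O` the atom C7 stands between a methylene end and C4, which bears the terminal oxygen; C4-C7 drops to a single bond. The product `C=[C:7]1[C:4](=O)[O:8][C:2]1(O)O` holds C2, C7, C4 and O8 in one ring, with both hydroxyl groups still on C2 and the methylene end still on C7. At the saddle point the reacting atoms form a ring of four atoms.

What has to be known before any barrier can be quoted? The convention has to be fixed: the level is B3LYP-D3(BJ)/def2-SVP in the gas phase and the energies are given in electronic energy, unless something else is named; a barrier is counted from the separated molecules. The saddle point and the minima on both sides were optimised at that level, and every other level enters as a single point on those structures.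

How high is the climb at the geometry's own level? The calculation yields a barrier in electronic energy above the separated molecules at B3LYP-D3(BJ)/def2-SVP in the gas phase that comes to 26.0 kcal/mol.

What remains when the dispersion term is left out and all else is kept? The single points then give a barrier in electronic energy above the separated molecules at B3LYP/def2-SVP//B3LYP-D3(BJ)/def2-SVP in the gas phase that comes to 30.6 kcal/mol. As for that term itself, at B3LYP-D3(BJ)/def2-SVP, in electronic energy, the D3(BJ) dispersion term lowers the barrier, counted from the separated molecules, by 4.6 kcal/mol.

What does the third level make of the same step? On the same structures one finds a barrier in electronic energy above the separated molecules at M06-2X/def2-TZVP//B3LYP-D3(BJ)/def2-SVP in the gas phase that comes to 26.3 kcal/mol. How large is the shift against the geometry's own level? Going from B3LYP-D3(BJ)/def2-SVP to M06-2X/def2-TZVP//B3LYP-D3(BJ)/def2-SVP, in electronic energy in the gas phase, moves the barrier, counted from the separated molecules, by 0.3 kcal/mol, which counts as about the same.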